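The bonds to make and break come straight off this drawing: `CC(C)(C)c1ccccc1OCC(=O)Nc1c[c:4]c(OC[CH:6]=[CH2:7])cn1>>CC(C)(C)c1ccccc1OCC(=O)Nc1c[c:4]2c(cn1)OC[C@H:6]2[CH2:7]`. C6-C4 forms, and that is the one new bond. Nothing breaks outright, while C7-C6 becomes single. In kind, the step is a closure of a five-membered ring by an aryl radical on an allyl group.

Now let us see what sits around these atoms. C4 is the pyridine ring carbon with the open valence, and its neighbour in the ring carries the ether oxygen of the allyl group. That oxygen is joined to a methylene group, and the methylene to C6. C7 is the terminal carbon of the alkene, and in the product it is a methylene group carrying the unpaired electron, outside the new ring. The amide side chain, with its tert-butyl aryl ether, stands on the ring carbon next to the ring nitrogen.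

How far apart are C4 and C6 at the transition state, and how much double bond does C7-C6 keep there? The reactant has C7-C6 of length 1.32 Å at the start of the path. The saddle point shows C6-C4 at 2.30 Å at the transition state and C7-C6 measuring 1.35 Å in the transition state. The ring-closed structure has C6-C4 of length 1.52 Å at the product end and C7-C6 measuring 1.48 Å at the path's product end.

How high does the barrier lie, and where does the step finish? For the energies, the scale is gas-phase free energy (low modes after Grimme, 298 K, 1 atm), from the reactant-side minimum. Both energies and geometries were obtained with a neural network potential named OrbMol v2. The calculation yields a 3.0 kcal/mol barrier. The step closes with a reaction energy that comes to -32.0 kcal/mol from the first minimum to the last. The path was traced from a single starting conformer. The potential imitates ωB97M-V with def2-TZVPD.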